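Let us start with what stands on the board. One molecule is methanol, `[OH:1][CH3:5]`: O1 carries H1, and its neighbour C5 carries H5 among its hydrogens. The other is `NC(=O)[C:2](O)=[CH2:8]`: C2 bears a hydroxyl group and a primary amide group, and it is doubly bonded to the methylene end C8.

On the product side we have `[O:1]=[CH2:5]` and `NC(=O)[CH:2](O)[CH3:8]`. So two hydrogens change hands. H5-C2 forms and H1-C8 forms, while C5-H5 breaks and O1-H1 breaks. C5-O1 rises to a double bond, and C2-C8 drops to a single bond. At the saddle point the reacting atoms form a ring of six atoms: O1, H1, C8, C2, H5 and C5.

The saddle point and the minima on both sides of it were optimised at B3LYP-D3(BJ)/def2-SVP; the two further levels we have are single points on those structures. What does going to each of them do to the barrier? And what does the barrier itself come to at each level?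

Before any energy goes on the board, our convention: what follows is electronic energy at B3LYP-D3(BJ)/def2-SVP in the gas phase wherever nothing else is named, with each barrier counted from the separated molecules.

We take the shifts and leave the barriers for afterwards. For the M06-2X single points, set against B3LYP-D3(BJ)/def2-SVP, M06-2X/def2-TZVP//B3LYP-D3(BJ)/def2-SVP raises the barrier, counted from the separated molecules, by 15.5 kcal/mol, both in electronic energy in the gas phase. For the other set of single points, set against B3LYP-D3(BJ)/def2-SVP, ωB97M-V/def2-TZVP//B3LYP-D3(BJ)/def2-SVP raises the barrier, counted from the separated molecules, by 13.7 kcal/mol, both in electronic energy in the gas phase.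

Now the barriers, written in the same order of levels. At the geometry's own level the calculation finds a barrier of 24.8 kcal/mol in electronic energy above the separated molecules at B3LYP-D3(BJ)/def2-SVP in the gas phase. Next on the board comes a barrier of 40.3 kcal/mol in electronic energy above the separated molecules at M06-2X/def2-TZVP//B3LYP-D3(BJ)/def2-SVP in the gas phase. Beside it we write a barrier of 38.5 kcal/mol in electronic energy above the separated molecules at ωB97M-V/def2-TZVP//B3LYP-D3(BJ)/def2-SVP in the gas phase.

That leaves the energy of the reaction itself, from methanol and the enol to formaldehyde and the saturated amide. At the geometry's own level we get a reaction energy in electronic energy between the separate, relaxed molecules of the two sides at B3LYP-D3(BJ)/def2-SVP in the gas phase that comes to -3.3 kcal/mol. The second entry is a reaction energy in electronic energy between the separate, relaxed molecules of the two sides at M06-2X/def2-TZVP//B3LYP-D3(BJ)/def2-SVP in the gas phase that comes to -1.8 kcal/mol. The third entry is a reaction energy in electronic energy between the separate, relaxed molecules of the two sides at ωB97M-V/def2-TZVP//B3LYP-D3(BJ)/def2-SVP in the gas phase that comes to -3.4 kcal/mol.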